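`COc1ccc(-c2ccc(-[c:4]3[n:5][s:1][c:7](=O)[o:2]3)s2)cc1`

The reacting carbon C4 carries a thiophene ring, bonded through a ring carbon next to the thiophene sulfur. The other carbon next to that sulfur carries a phenyl ring, and the phenyl ring has a methoxy group at the position opposite its link to the thiophene. The step as drawn is `COc1ccc(-c2ccc(-[c:4]3[n:5][s:1][c:7](=O)[o:2]3)s2)cc1>>COc1ccc(-c2ccc([C:4]#[N+:5][S-:1])s2)cc1.O=[C:7]=[O:2]`.

The step drawn here, read from left to right, is a loss of carbon dioxide from a 1,3,4-oxathiazol-2-one to a nitrile sulfide.

The starting molecule is a chain of three rings: the methoxyphenyl ring, the thiophene and, at the end, a five-membered ring made of C4, N5, S1, C7 and O2. Going round that ring, C4 is bonded to N5, N5 to S1, S1 to C7, C7 to O2, and O2 back to C4. C4 bears the thiophene and has no hydrogen. N5 and S1 bear nothing beyond their ring neighbours. C7 carries a carbonyl oxygen outside the ring, so it is bonded to one sulfur and two oxygens. O2 links the two ring carbons, C4 and C7.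

Two bonds break: C4-O2 and S1-C7. These two cuts take C7, O2 and the carbonyl oxygen out of the ring as one unit, and one molecule becomes two. C7-O2 rises to a double bond, which gives carbon dioxide, `O=[C:7]=[O:2]`, with C7 bearing two doubly bonded oxygens. The other product is `COc1ccc(-c2ccc([C:4]#[N+:5][S-:1])s2)cc1`: C4-N5 is a triple bond, C4 still bears the thiophene, N5 has a formal positive charge, and S1, at the open end of the chain, has a formal negative charge.

Barriers from the reactant at its lowest located minimum, in electronic energy, in the gas phase, on geometries optimised at B3LYP-D3(BJ)/def2-SVP.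

The barrier of this step: 33.6 kcal/mol at B3LYP/def2-SVP; 33.4 kcal/mol at B3LYP-D3(BJ)/def2-SVP; the move, -0.2 kcal/mol.

The 97 steps of its class computed alike show -0.2 kcal/mol in the median for that change, eight of ten between -0.4 kcal/mol and -0.1 kcal/mol: this step lies inside that span.

The class's median move, -0.2 kcal/mol, is small: what counts on a next step of this class computed alike is the allowance: the barrier at B3LYP/def2-SVP with the median added came within 0.2 kcal/mol of the barrier at B3LYP-D3(BJ)/def2-SVP in eight of ten or more of these steps.

Tried on this step: 33.4 kcal/mol expected, 33.4 kcal/mol found at B3LYP-D3(BJ)/def2-SVP: off by 0.0 kcal/mol, inside the allowance. With the geometries unchanged, a better level, ωB97M-V/def2-TZVP, gives this step a barrier of 41.3 kcal/mol.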